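In `CO[C:10]1=[CH:3][C@@H:5]2[O:1][C:4](=O)[C@H:2]1[C:6](C)=[C:9]2C>>CO[c:10]1[cH:3][cH:5][c:9](C)[c:6](C)[cH:2]1.O=[C:4]=[O:1]`, the bridgehead carbons C2 and C5 each carry one hydrogen. C2 is bonded to C10, which bears the methoxy group, and to C6, which bears a methyl group; C5 is bonded to C3, which bears a hydrogen, and to C9, which bears another methyl group. The step drawn here, read from left to right, is a retro-Diels-Alder loss of carbon dioxide from the bicyclic adduct of a 2-pyrone and an alkyne. In the reactant, `CO[C:10]1=[CH:3][C@@H:5]2[O:1][C:4](=O)[C@H:2]1[C:6](C)=[C:9]2C`, three bridges of two atoms each join C2 and C5: C10 and C3 linked by a double bond, C6 and C9 linked by a double bond, and the lactone bridge of C4 and O1, with C4 also carrying the carbonyl oxygen. Two bonds break, C2-C4 and C5-O1. C4 departs with O1 and the carbonyl oxygen as carbon dioxide, `O=[C:4]=[O:1]`, and O1-C4 rises to a double bond. The two carbon bridges with C2 and C5 make up the new benzene ring of `CO[c:10]1[cH:3][cH:5][c:9](C)[c:6](C)[cH:2]1`, in which C2 and C5 are ring carbons bearing hydrogen and bonded to no oxygen. Barriers from the reactant at its lowest located minimum, in electronic energy, in the gas phase, on geometries optimised at B3LYP-D3(BJ)/def2-SVP. At M06-2X/def2-TZVP this step's barrier is 18.8 kcal/mol, at ωB97M-V/def2-TZVP 18.0 kcal/mol: a move by -0.8 kcal/mol. Among the 357 steps of its class computed alike the median move is -0.4 kcal/mol; between -0.7 kcal/mol and -0.1 kcal/mol lie eight of ten: this step lies under the lower end of that span. What carries over to a next step computed alike is the barrier at M06-2X/def2-TZVP plus the class's median, with an allowance of 0.3 kcal/mol, as an estimate of the barrier at ωB97M-V/def2-TZVP: of the steps counted, eight of ten or more bear that out. This step's own barriers, 18.8 kcal/mol at M06-2X/def2-TZVP and 18.0 kcal/mol at ωB97M-V/def2-TZVP, differ by 0.8 kcal/mol; the sum with the median, 18.4 kcal/mol, is 0.4 kcal/mol off, outside the allowance. This step is itself among the 357 steps counted.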